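The question: how high is the barrier of the step `C[C:4]1(C)[CH:6](O)[NH:1][CH2:5][CH2:8]1>>O[CH-:6][NH+:1]=[CH2:5].C[C:4](C)=[CH2:8]`, and what does its transition state look like?

A forecaster who answers this blind can see the structures and the list of bonds that change; it can see no energy, no length and no bond order from the calculation. From the drawing, the ring holds five atoms, running C4, C6, N1, C5, C8 and back to C4. C6 carries the hydroxy group, C4 carries two methyl groups, and C5 and C8 are methylene carbons. C4-C6 and C8-C5 break, which opens the ring into two fragments. One is `[CH2:8]=[C:4](C)C`, in which C4-C8 rises to a double bond. The other is `[CH2:5]=[NH+:1][CH-:6]O`, in which C5-N1 rises to a double bond, with a formal positive charge on N1 and a formal negative charge on C6.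

The forecaster reasoned that this step would be the reverse of a dipolar cycloaddition. It thought that the addition of such a fragment to a simple alkene would run strongly downhill over a small barrier. The way back would then have to climb through that reaction energy and that small barrier on top. The hydroxy group on C6 and the two methyl groups on C4 were expected to ease the climb somewhat. From this the forecaster inferred one figure for the barrier. The forecaster judged C4-C6 to be the weaker bond of the two, the more substituted one. It expected C4-C6 to stretch further at the saddle point than the methylene bond C8-C5. It then guessed a length for each. The step would lie uphill, and the forecaster reasoned that the saddle point should therefore resemble the products. It judged the transition state to be late.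

The energies come next. What follows is electronic energy at ωB97M-V/def2-TZVP on geometries from B3LYP-D3(BJ)/def2-SVP in the gas phase wherever nothing else is named, with each barrier counted from the minimum at the reactant end of the path. The balance of the whole step comes to a reaction energy of 74.7 kcal/mol in electronic energy between the minima at the two ends of the path at ωB97M-V/def2-TZVP//B3LYP-D3(BJ)/def2-SVP in the gas phase. In the calculation, with the saddle point and the minima on both sides kept as optimised at B3LYP-D3(BJ)/def2-SVP, the barrier in electronic energy above the minimum at the reactant end of the path in the gas phase comes to 68.1 kcal/mol at B3LYP-D3(BJ)/def2-SVP, 76.1 kcal/mol at M06-2X/def2-TZVP and 79.4 kcal/mol at ωB97M-V/def2-TZVP. The blind forecast of 55.0 kcal/mol for the barrier in electronic energy above the minimum at the reactant end of the path at ωB97M-V/def2-TZVP//B3LYP-D3(BJ)/def2-SVP in the gas phase was 24.4 kcal/mol too low.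

The saddle point behind that barrier has a single imaginary frequency of 269i cm-1. Of the stretching of the two breaking bonds in the imaginary mode, C4-C6 makes up 50%. The bond from C4 to the carbon with the hydroxy group is the one to measure next. The optimised structures give C4-C6 at 1.55 Å at the reactant end of the path and C4-C6 at 2.53 Å at the transition state. The forecast of 2.30 Å for C4-C6 was 0.23 Å too short. The ring bond between the methylene carbons has C8-C5 at 1.56 Å at the reactant end of the path and C8-C5 at 2.56 Å at the transition state. The forecast of 2.10 Å for C8-C5 was 0.46 Å too short.

How far have the bonds come at the saddle point? By bond order is meant the Wiberg bond order in the IAO basis, by charge the IAO charge, at B3LYP-D3(BJ)/def2-SVP. The two breaking bonds stand at C4-C6 with a bond order of 0.19 at the transition state and C8-C5 with a bond order of 0.23. The three other changing bonds come to C6-N1 with a bond order of 1.32, C5-N1 with a bond order of 1.30 and C4-C8 with a bond order of 1.68. The methylene carbon at the nitrogen has C5 with a charge of -0.14 e at the reactant end of the path and C5 with a charge of -0.33 e at the transition state. Its neighbour in the ring has C8 with a charge of -0.26 e at the reactant end of the path and C8 with a charge of -0.32 e at the transition state. C4-C6 has made 81% of its change in bond order, and C8-C5 has made 78% of its change in bond order. The two breaking bonds have made 80% of their change in bond order on average. At the transition state, C4-C6 and C8-C5 are about equally far along, and along the path the bonds change in one stage. The blind forecast that the transition state would be late holds: this is a late transition state.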